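On the left of `CC(=O)[N-:2]/[N+:4](C)=[N:1]/C.C[C:6](CC#N)=[CH2:9]>>CC(=O)[N:2]1[N:4](C)[N:1](C)[C@@:6](C)(CC#N)[CH2:9]1`, N2 bears an acetyl group and a formal negative charge, N4 bears a methyl group and a formal positive charge, and N1 bears a methyl group and a double bond to N4. In the other molecule, C6 carries a methyl group and a cyanomethyl group, and C9 is a methylene end. As drawn, from left to right, this step is a 1,3-dipolar cycloaddition of an azimine to an alkene. Two bonds form, N1-C6 and N2-C9. C6-C9 drops to a single bond, and N1-N4 drops to a single bond. The product holds a five-membered ring of three nitrogens and two carbons.

The forecaster reasoned that the acetyl group would spread the negative charge and make the dipole less reactive. The forecaster judged the alkene to be nearly unactivated because its cyano group stands one carbon away. It expected a cost from creating a fully substituted ring carbon, and it thought the weak nitrogen-nitrogen pi bond would trim the barrier slightly. For the reaction energy the forecaster reasoned that two strong carbon-nitrogen sigma bonds would replace a carbon-carbon pi bond and that weak pi bond. It expected the adjacent nitrogen lone pairs and the lost charge delocalization to trim the energy released.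

Unless something else is named, an energy here is an electronic energy at ωB97M-V/def2-TZVP on geometries from B3LYP-D3(BJ)/def2-SVP in the gas phase, and a barrier is counted from the separated molecules. The path computed for this step runs through the endo saddle point. The calculation gives a 13.6 kcal/mol barrier in electronic energy above the separated molecules at ωB97M-V/def2-TZVP//B3LYP-D3(BJ)/def2-SVP in the gas phase. The blind forecast of 19.0 kcal/mol for the barrier in electronic energy above the separated molecules at ωB97M-V/def2-TZVP//B3LYP-D3(BJ)/def2-SVP in the gas phase came out 5.4 kcal/mol too high.

The same saddle point carries other numbers. The first step away from the bare value leads to a 15.2 kcal/mol barrier in electronic energy with zero-point energy above the separated molecules at ωB97M-V/def2-TZVP//B3LYP-D3(BJ)/def2-SVP in the gas phase. The next step gives a 14.5 kcal/mol barrier in enthalpy above the separated molecules at ωB97M-V/def2-TZVP//B3LYP-D3(BJ)/def2-SVP in the gas phase. Then comes a 29.3 kcal/mol barrier in free energy (harmonic, 1 atm) above the separated molecules at ωB97M-V/def2-TZVP//B3LYP-D3(BJ)/def2-SVP in the gas phase. The treatment of low modes after Grimme places each vibration's entropy between that of a harmonic oscillator and that of a free rotor, closer to the rotor the softer the vibration, while zero-point energy and enthalpy stay harmonic. This treatment yields a 29.5 kcal/mol barrier in free energy (low modes after Grimme, 1 atm) above the separated molecules at ωB97M-V/def2-TZVP//B3LYP-D3(BJ)/def2-SVP in the gas phase. A change of standard state gives a 27.4 kcal/mol barrier in free energy (harmonic, 1 M) above the separated molecules at ωB97M-V/def2-TZVP//B3LYP-D3(BJ)/def2-SVP in the gas phase and, for the low-mode treatment, a 27.6 kcal/mol barrier in free energy (low modes after Grimme, 1 M) above the separated molecules at ωB97M-V/def2-TZVP//B3LYP-D3(BJ)/def2-SVP in the gas phase.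

The count can also start at a second zero, the complex that the two partners form. Here the calculation has a 21.0 kcal/mol barrier in electronic energy above the complex of the two partners at ωB97M-V/def2-TZVP//B3LYP-D3(BJ)/def2-SVP in the gas phase. Beside it stands a 23.9 kcal/mol barrier in free energy (low modes after Grimme, 1 atm) above the complex of the two partners at ωB97M-V/def2-TZVP//B3LYP-D3(BJ)/def2-SVP in the gas phase. Counted from the complex of the two partners the barrier in electronic energy at B3LYP-D3(BJ)/def2-SVP in the gas phase is 9.5 kcal/mol higher than counted from the separated molecules. One caution: in a basis of this size each partner borrows the other's basis functions once the two are close, which lowers the complex and the transition state by a few kcal/mol against the separated molecules (basis-set superposition).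

The path has a reaction energy in electronic energy between the minima at the two ends of the path at ωB97M-V/def2-TZVP//B3LYP-D3(BJ)/def2-SVP in the gas phase that comes to -30.6 kcal/mol. Its geometry method gives a reaction energy in electronic energy between the minima at the two ends of the path at B3LYP-D3(BJ)/def2-SVP in the gas phase that comes to -26.8 kcal/mol. The two sides, relaxed apart, show a reaction energy in electronic energy between the separate, relaxed molecules of the two sides at ωB97M-V/def2-TZVP//B3LYP-D3(BJ)/def2-SVP in the gas phase that comes to -48.5 kcal/mol. The blind forecast of -27.0 kcal/mol for the reaction energy in electronic energy between the separate, relaxed molecules of the two sides at ωB97M-V/def2-TZVP//B3LYP-D3(BJ)/def2-SVP in the gas phase came out 21.5 kcal/mol too high.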